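Start with the groups on and next to the reacting atoms, which can be read straight off the drawing: `CC(=O)[C:9]#[N+:1][O-:5].CC(C)(Br)[CH:4]=[O:7]>>CC(=O)[C:9]1=[N:1][O:5][C@H:4](C(C)(C)Br)[O:7]1`. As drawn, from left to right, this step is a 1,3-dipolar cycloaddition of a nitrile oxide to a carbonyl group. The nitrile oxide carries an acetyl group on C9, and C9 is triple-bonded to N1. N1 bears the positive charge, and O5, bonded to N1, bears the negative one. The partner is an aldehyde: C4 holds one hydrogen, is double-bonded to O7, and is joined to a carbon that bears a bromine and two methyl groups. Two bonds form. C9-O7 joins the nitrile oxide carbon to the aldehyde oxygen, and O5-C4 joins the oxygen of the nitrile oxide to the aldehyde carbon. O7-C4 drops to a single bond. C9-N1, triple on the left, is drawn as a double bond on the right. The product carries no formal charges and is a five-membered ring with three heteroatoms. The acetyl group stands on the ring carbon C9, and C4 is a stereocentre, drawn as one configuration.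

A barrier is counted from the separated molecules; barriers are told in electronic energy, at B3LYP-D3(BJ)/def2-SVP; a solvent model enters by single points alone, on the geometries optimised in the gas phase. The barrier of this step is 7.1 kcal/mol in the gas phase, 8.9 kcal/mol in a conductor-like polarizable continuum model of toluene; the shift with the change of medium is +1.8 kcal/mol. Across the 72 steps counted in this class, eight of ten shifts lie from +1.2 kcal/mol to +1.9 kcal/mol, around a median of +1.5 kcal/mol; this step is one of the counted; it lies within that span. With a further step of the class in view, add 1.5 kcal/mol to the value in the gas phase, and the result estimates that step's barrier in the conductor-like model of toluene, in most cases within 0.4 kcal/mol, the farthest that the span runs from its median; no error of a continuum model is in that margin, only the spread of the shift. On the present step 7.1 kcal/mol plus 1.5 kcal/mol comes out at 8.6 kcal/mol; the barrier computed in the conductor-like model of toluene is 8.9 kcal/mol, so that 0.3 kcal/mol lies between the two, inside the margin; had nothing been added, 1.8 kcal/mol would lie between the two.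

How often such an estimate holds was counted on some computed cases of the class; for further cases it may hold less often.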